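`C[C:6](C)=[O+:8][O-:5].Fc1cccc(CC[SH:9])c1`

Two methyl groups sit on C6 of the carbonyl oxide `C[C:6](C)=[O+:8][O-:5]`, and C6 carries a double bond to O8, which bears a formal positive charge and is joined to O5, the terminal oxygen with a formal negative charge. The sulfur atom S9 of the thiol `Fc1cccc(CC[SH:9])c1` bears H9 and a two-carbon chain that ends at a benzene ring; a fluorine atom stands on that ring, meta to the chain. The product side holds one molecule, `C[C:6](C)([O:8][OH:5])[S:9]CCc1cccc(F)c1`. As drawn, from left to right, this step is an addition of the S-H bond of a single thiol molecule across a carbonyl oxide, computed in the gas phase. On the product side, C6-S9 is a new bond, joining the thiol sulfur to the carbon that bears the two methyl groups. O5-H9 is a new bond as well: H9 passes from S9 to O5, and S9-H9 is gone. C6-O8 drops to a single bond, and the product molecule carries formal charges on neither O8 nor O5. C6 has four neighbours in the product: the two methyl carbons, O8 and S9. O8 and O5, with H9 on the terminal oxygen, make up a hydroperoxide group on C6. S9 stands between C6 and the methylene end of the chain, as the sulfur atom of a sulfide with two carbon neighbours. By reaction energy is meant the difference between the separate, relaxed molecules of the two sides; the comparison is of electronic energies in the gas phase; both levels are run on one set of geometries, from B3LYP-D3(BJ)/def2-SVP. For this step the calculation gives a reaction energy of -40.5 kcal/mol at B3LYP-D3(BJ)/def2-SVP and of -35.6 kcal/mol at B3LYP-D3(BJ)/def2-TZVP: the reaction energy shifts by +4.9 kcal/mol. For this class (92 counted steps), the median shift is +6.0 kcal/mol and eight of ten fall between +5.2 kcal/mol and +7.4 kcal/mol; among those counted, this step lies under that span. For a further step in this class, the reaction energy at B3LYP-D3(BJ)/def2-TZVP is estimated as the one at B3LYP-D3(BJ)/def2-SVP plus 6.0 kcal/mol, with a margin of 1.4 kcal/mol, that span's farthest reach from its median; what the margin covers is the shift's spread among the counted steps, not the error of either level. Worked on this step, -40.5 kcal/mol plus 6.0 kcal/mol makes -34.5 kcal/mol, where B3LYP-D3(BJ)/def2-TZVP gives -35.6 kcal/mol; the difference, 1.1 kcal/mol, is inside the margin; without the median shift the two values lie 4.9 kcal/mol apart; a step beyond the span's end nearer the median can still lie inside the margin, which is the span's longer side.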